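`C[C:2](C/[C:1](N)=[C:3](\C)N)=[O:4]`

The bonds at stake are C1-C2 and C3-O4, both new, and C1-C3 and C2-O4, both drawn double in the reactant and single in the product: `C[C:2](C/[C:1](N)=[C:3](\C)N)=[O:4]>>C[C:2]12C[C:1]1(N)[C:3](C)(N)[O:4]2`. In this step, as in every member of its class, a carbon-carbon bond forms, a carbon-oxygen bond forms, a carbon-carbon double bond becomes a single bond and a carbon-oxygen double bond becomes a single bond; the members are steps that start from one molecule, all from a public data set and recomputed here. The sorting looks at the changing bonds and at which of them share an atom, at nothing beyond in the molecule; the members hold up to 9 non-hydrogen atoms.

The reactant is an open chain of six carbons with no ring in it. At one end, a methyl group sits on C2, which carries O4 as a ketone carbonyl. A methylene group links C2 to C1. C1 bears an amino group and is double-bonded to C3, and C3 bears the second amino group and the methyl group at the other end of the chain. Across C1-C3, the two amino groups stand cis as drawn. The two double bonds are linked through that one methylene group, and the pairing is C1 with C2 and C3 with O4. At the transition state, the reacting atoms C1, C2, C3 and O4 form a ring of four atoms. New in the product are two rings sharing C1-C2: a three-membered ring of C1, C2 and the methylene carbon, and a four-membered ring of C1, C2, O4 and C3. C1, C2 and C3 each now carry four non-hydrogen neighbours, and O4 is an ether oxygen bridging C2 and C3.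

In this class one molecule passes through the saddle point; level, geometries and harmonic frequencies: B3LYP-D3(BJ)/def2-SVP, gas phase; both barriers count from the minimum at the reactant end of the path. The energy that vibrations keep at absolute zero, the zero-point energy, differs between starting point and saddle point: that difference is added to the electronic barrier. This step's barrier goes from 55.0 kcal/mol in electronic energy to 53.9 kcal/mol with zero-point energy: by -1.1 kcal/mol. 107 steps of the class are counted: their median correction is -1.6 kcal/mol, and four of five run from -2.5 kcal/mol to -1.0 kcal/mol; this step's correction lies inside that range. The rule to carry over: electronic barrier less 1.6 kcal/mol gives the barrier with zero-point energy, within 0.9 kcal/mol for at least four in five counted steps. Checked on this step itself: 53.4 kcal/mol from the rule, 53.9 kcal/mol from the calculation, a distance of 0.5 kcal/mol, inside the margin.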